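The forecaster could see the two drawn molecules, the list of bonds that change, the level of theory and the medium; no energy, no length and no bond order of the calculation was before it. The reaction is `Clc1ccccc1[C:8]#[N+:6][O-:1].O=C[C:3](Cl)=[CH2:4]>>O=C[C@@:3]1(Cl)[O:1][N:6]=[C:8](c2ccccc2Cl)[CH2:4]1`. As for the names used below, partner A is `[O-:1][N+:6]#[C:8]c1ccccc1Cl`, which bears O1, N6 and C8, and partner B is `[CH2:4]=[C:3](Cl)C=O`, which bears C3 and C4. In partner A the oxygen O1 carries a formal negative charge, the nitrogen N6 a formal positive charge, and C8 is drawn with a triple bond to N6 and bears the ring with the chlorine next to the point of attachment. In partner B the carbon C3 bears a chlorine atom and the formyl group, while C4 is an unsubstituted methylene end. Two bonds form, C8-C4 and O1-C3, and the product `O=C[C@:3]1(Cl)[CH2:4][C:8](c2ccccc2Cl)=[N:6][O:1]1` holds a new ring of five atoms in which O1, N6, C8, C4 and C3 follow one another. C4-C3 drops to a single bond and N6-C8 to a double bond in the drawn product. The reacting atoms form a ring of five atoms at the saddle point, where the formyl group lies s-cis to the reacting C4-C3 double bond.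

The forecaster mistook C8 for the more nucleophilic end of partner A, which in a nitrile oxide is the oxygen, O1. It reasoned that C4 should carry the largest acceptor coefficient of partner B, so that the carbon-carbon contact would already be short at the saddle point. The forecaster thought that C3 should be a poorer partner for O1, since it bears both the chlorine and the formyl group, so that the carbon-oxygen contact would stay the longer of the two. The forecaster argued that the formyl group should keep the lowest empty orbital of partner B low and should help partner A to donate into it. The forecaster concluded that the climb from the separated molecules would therefore be small for a reaction between two molecules. The ring substituent on C8 was expected to add only a minor cost. The forecaster judged that both new bonds would still be away from their final lengths and that the two partners would be only mildly distorted, so it guessed an early saddle point.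

The optimised saddle point is characterised by a single imaginary frequency of 388i cm-1. Its geometry comes next. Between the two carbon atoms the calculation finds a C8-C4 distance of 2.11 Å at the transition state, to be set beside a C8-C4 distance of 1.51 Å at the product end of the path. On this length, the blind forecast of 2.20 Å for C8-C4 at the transition state is 0.09 Å longer than the calculated value and counts as a hit. The contact between oxygen and carbon shows an O1-C3 distance of 2.46 Å, and the ring at the far end has an O1-C3 distance of 1.40 Å at the product end of the path. The blind forecast of 2.60 Å for O1-C3 at the transition state is 0.14 Å longer than the calculated value and counts as a hit.

How far have the bonds come by then? A word on definitions is needed: bond orders are Wiberg bond orders in the IAO basis and charges are IAO charges, at B3LYP-D3(BJ)/def2-SVP. By that count, C8-C4 stands at 36% of its change in bond order at the transition state, and O1-C3 stands at 16% of its change in bond order. The same analysis states that on average the two forming bonds stand at 26% of their change in bond order. Regarding the place of the saddle point on the path, the blind forecast that the transition state would be early holds: this is an early transition state.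

The energies remain. By convention, what follows is electronic energy with zero-point energy at ωB97M-V/def2-TZVP on geometries from B3LYP-D3(BJ)/def2-SVP in the gas phase wherever nothing else is named, with each barrier counted from the separated molecules. The splitting of the climb into parts is available for the geometry level: the 16.1 kcal/mol of electronic energy to distort partner A, the 4.6 kcal/mol of electronic energy to distort partner B and the electronic interaction energy of -15.3 kcal/mol between them add up to the barrier of 5.4 kcal/mol in electronic energy above the separated molecules at B3LYP-D3(BJ)/def2-SVP in the gas phase. The orbitals of the separate partners are set side by side as well: the gap from the HOMO of partner A to the LUMO of partner B at B3LYP-D3(BJ)/def2-SVP, 4.2 eV, is smaller than the gap from the HOMO of partner B to the LUMO of partner A at B3LYP-D3(BJ)/def2-SVP, 5.9 eV. The ring closure ends in a reaction energy in electronic energy with zero-point energy between the separate, relaxed molecules of the two sides at ωB97M-V/def2-TZVP//B3LYP-D3(BJ)/def2-SVP in the gas phase that comes to -46.0 kcal/mol. For the height of the saddle point the calculation gives a barrier of 12.0 kcal/mol in electronic energy with zero-point energy above the separated molecules at ωB97M-V/def2-TZVP//B3LYP-D3(BJ)/def2-SVP in the gas phase. For the barrier, then, the blind forecast of 12.0 kcal/mol for the barrier in electronic energy with zero-point energy above the separated molecules at ωB97M-V/def2-TZVP//B3LYP-D3(BJ)/def2-SVP in the gas phase is exactly the calculated value and counts as a hit.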